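`Fc1ccccc1[C:8](/[CH:4]=[CH:5]\[CH3:9])=[O:6]`

As drawn, C8 bears the carbonyl oxygen O6, a phenyl ring with fluorine ortho to the point of attachment, and the alkene carbon C4. C4 and C5 each carry one hydrogen, and C5 also carries the methyl carbon C9, whose three hydrogens include H9. The reaction as drawn is `Fc1ccccc1[C:8](/[CH:4]=[CH:5]\[CH3:9])=[O:6]>>Fc1ccccc1/[C:8](=[CH:4]/[CH:5]=[CH2:9])[OH:6]`. As drawn, from left to right, this step is a [1,5] sigmatropic shift of hydrogen from a methyl group, cis to the carbonyl group, to the oxygen of an enone or enal, giving a dienol. The reactant is an aryl ketone with its carbon-carbon double bond conjugated to the carbonyl group, and a chain of five heavy atoms, C9, C5, C4, C8 and O6, links the carbon that gives up H9 to the oxygen that receives it. The H9-C9 bond breaks and the H9-O6 bond forms. C9-C5 rises to a double bond, C4-C8 rises to a double bond, C5-C4 drops to a single bond and C8-O6 drops to a single bond. New in the product are the terminal methylene at C9 and the hydroxyl group, O6 with the former H9, on C8. Electronic energies in the gas phase, barriers from the reactant at its lowest located minimum; both levels on geometries from B3LYP-D3(BJ)/def2-SVP. 29.4 kcal/mol at M06-2X/def2-TZVP, 30.4 kcal/mol at ωB97M-V/def2-TZVP: this step's barrier moves by +1.0 kcal/mol between the two. The median move among 225 steps of its class computed alike is +0.5 kcal/mol; eight of ten moves range from +0.2 kcal/mol to +0.8 kcal/mol: this step lies over the upper end of that span. Add the class's median to a barrier at M06-2X/def2-TZVP: in eight of ten or more of these steps the sum lay within 0.3 kcal/mol of the barrier at ωB97M-V/def2-TZVP; on a next step of the class allow for as much. If nothing is added, this step's barrier at M06-2X/def2-TZVP is 1.0 kcal/mol off the one at ωB97M-V/def2-TZVP; the class's median added gives a sum of 29.9 kcal/mol, 0.5 kcal/mol away: outside the allowance. The 225 steps counted include this step.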